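`CC(=O)[N-:1][N+:7](C)=[CH2:9].FC(F)(F)[C:5]#[CH:3]>>CC(=O)[N:1]1[N:7](C)[CH2:9][CH:3]=[C:5]1C(F)(F)F`

`CC(=O)[N-:1][N+:7](C)=[CH2:9].C[C:5]#[CH:3]>>CC(=O)[N:1]1[N:7](C)[CH2:9][CH:3]=[C:5]1C`

The two reactions drawn here belong to one class: read from left to right, each is a 1,3-dipolar cycloaddition of an azomethine imine to an alkyne.

The single change between the two structures is the group on C5: the trifluoromethyl member carries a trifluoromethyl group there, the methyl member a methyl group. Everything else in the two drawings is the same. The shared partner is an azomethine imine. Its N1 bears an acetyl group and a negative formal charge and is bonded to N7, which bears a methyl group and a positive formal charge and is double-bonded to the methylene carbon C9. The other partner is a terminal alkyne, with a hydrogen on C3 and the varied group on C5. In both members two bonds form, C9-C3 and N1-C5, and none breaks. C9-N7 drops to a single bond, and C3-C5 drops to a double bond. The varied group sits directly on C5, an atom that gains a bond to N1, and it is next to C3, an atom that gains a bond to C9. Each product has a five-membered ring with two neighbouring nitrogen atoms and one carbon-carbon double bond, and it bears no formal charges.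

Either member's barrier starts from the separated molecules; the numbers compared are electronic energies at B3LYP-D3(BJ)/def2-SVP; both media use one set of geometries, optimised in the gas phase; which barrier is the lower is said only for gaps over 1.0 kcal/mol. In the gas phase, the trifluoromethyl member has a barrier of 4.0 kcal/mol and the methyl member one of 8.8 kcal/mol; the gap is 4.8 kcal/mol, and the lower barrier is the trifluoromethyl member's. For the trifluoromethyl member the barrier in a conductor-like polarizable continuum model of toluene is 5.1 kcal/mol, for the methyl member it is 10.0 kcal/mol: the trifluoromethyl member has the lower barrier, by 4.9 kcal/mol. Set against the gas phase, the conductor-like model of toluene moves the trifluoromethyl member's barrier by +1.1 kcal/mol and the methyl member's by +1.2 kcal/mol: the gap (the methyl member's barrier less the trifluoromethyl member's) goes from +4.8 kcal/mol to +4.9 kcal/mol and so moves by 0.1 kcal/mol. For the 57 pairs counted in this class, which 70 reactions make up, the median size of a barrier's move is 1.3 kcal/mol, that of a gap's move 0.2 kcal/mol; 0.5 kcal/mol or less is the move of eight gaps in ten; among the 42 pairs with a called gap in the gas phase the order is the same in the conductor-like model of toluene for 38, the other way round for none and too close to call for 4; the count takes in this pair too. As for a further pair of this class, what the gap is in the gas phase serves as the estimate in the conductor-like model of toluene, and eight of ten stay within 0.5 kcal/mol of that; the barriers themselves move at least twice as far: 1.3 kcal/mol in the median against 0.2 kcal/mol; what is counted is what the change of medium does to a pair's gap, not the error of the continuum model. For this pair the gap's move is 0.1 kcal/mol: within the 0.5 kcal/mol that covers eight cases of ten; the trifluoromethyl member has the lower barrier in the gas phase and in the conductor-like model of toluene alike: the order holds.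

How often such an estimate holds was counted on some computed cases of the class; for further cases it may hold less often.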